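In `CO[B:6](OC)[CH2:5][C:3]#[CH:8]`, a boronic ester, B6 carries two methoxy groups and the methylene carbon C5, and C5 is joined to C3, the inner carbon of a triple bond whose outer carbon C8 bears one hydrogen. In `CC(C)(Br)[CH:7]=[O:1]`, an aldehyde, the carbonyl carbon C7 bears one hydrogen and a carbon that holds a bromine atom and two methyl groups, and O1 is the carbonyl oxygen. The product side is the single molecule `CO[B:6](OC)[O:1][C@H:7](C(C)(C)Br)[CH:8]=[C:3]=[CH2:5]`. The step drawn here, read from left to right, is a propargylboration of an aldehyde, in which the far end of the triple bond takes the carbonyl carbon over a ring of six. Two bonds are new in the product: C8-C7 joins the alkyne end to the carbonyl carbon, and B6-O1 joins boron to the carbonyl oxygen. One bond is gone: C5-B6 breaks, and C5 becomes the methylene end of an allene. C3-C5 rises to a double bond. C8-C3, a triple bond in the boronic ester, is a double bond in the product, with C3 as the central carbon of the allene. O1-C7 drops to a single bond. In the product B6 is bonded to three oxygen atoms, O1 and those of the two methoxy groups, and the molecule is a borate ester. C7 is drawn as a stereocentre, bonded to O1, C8, its hydrogen and the carbon bearing the bromine atom. Each reaction energy is taken between the separate, relaxed molecules of the two sides; electronic energies in the gas phase are used throughout; the geometries come from B3LYP-D3(BJ)/def2-SVP and stay the same at both levels. From B3LYP/def2-SVP to B3LYP-D3(BJ)/def2-SVP this step's reaction energy goes from -41.7 kcal/mol to -49.1 kcal/mol; that is a shift of -7.4 kcal/mol. Within the class, over 34 counted steps, the shift has a median of -5.1 kcal/mol, eight of ten from -6.5 kcal/mol to -4.4 kcal/mol; this step, one of those counted, lies under that span. On a further step of the class, take 5.1 kcal/mol off its reaction energy at B3LYP/def2-SVP to estimate the one at B3LYP-D3(BJ)/def2-SVP, with a margin of 1.4 kcal/mol, that span's farthest reach from its median; that margin is on the change of level alone. Applied to this step, the rule turns -41.7 kcal/mol into -46.8 kcal/mol (less 5.1 kcal/mol), against -49.1 kcal/mol at B3LYP-D3(BJ)/def2-SVP, a gap of 2.3 kcal/mol, outside the margin.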